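I read the drawings before anything else. The amino member is `C/[N:8]=[C:7](C)\[C:4](N)=[CH:6]/C`, and it closes to `C[N:8]1[C:7](C)=[C:4](N)[CH:6]1C`. The hydroxy member is `C/[N:8]=[C:7](C)\[C:4](O)=[CH:6]/C`, and it gives `C[N:8]1[C:7](C)=[C:4](O)[C@@H:6]1C`. The reacting chain has four atoms: N8, C7, C4, C6. N8 carries a methyl group. C7 carries a methyl group. C6 carries a methyl group and a hydrogen. C4 carries the group that varies, amino in one case and hydroxy in the other.

What must happen? C6-N8 forms, and a ring of four atoms closes. C4-C6 drops to a single bond. C4-C7 rises to a double bond. C7-N8 drops to a single bond. The varied group sits on C4. C4 is an inner atom of the chain, bonded to C6, and C4 itself takes no part in the new bond.

Now the expectation from the structures alone. The forecaster reasoned that N8 draws electron density toward itself as the four atoms share their electrons in a ring. It reasoned that the carbon atoms, C6 above all, would then carry some positive character. A lone-pair group on C4 should relieve this by feeding density to C6 and C7. The forecaster judged the amino group to be the stronger giver of its lone pair, so it expected the amino member to have the lower barrier. It thought that the two products would differ little in how the group conjugates. The forecaster assumed only slight charge separation in the ring closure, so it expected a moderate gap.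

I need energies now, and I fix the convention: barriers are counted from the reactant as the data set optimised it on its own; unless something else is named they are given in electronic energy, in the gas phase, at B3LYP-D3/TZVP. The energies are the RGD1 data set's own, at B3LYP-D3/TZVP; the set assigned each saddle point to its reaction with a trained classifier and reports no path followed from any of them at a DFT level; bond orders and charges are ours, at B3LYP-D3(BJ)/def2-SVP on the data set's geometries.

On the two barriers, the calculation gives this result: the barrier in electronic energy at B3LYP-D3/TZVP in the gas phase (above the reactant as the data set optimised it on its own) of the hydroxy member lies 1.7 kcal/mol above that of the amino member. On which member it is: the blind forecast that the amino member would have the lower barrier holds: the barrier in electronic energy at B3LYP-D3/TZVP in the gas phase (above the reactant as the data set optimised it on its own) for the hydroxy member, 61.3 kcal/mol, is higher than that for the amino member, 59.6 kcal/mol. On the size of the gap: the blind forecast of 2.0 kcal/mol for the gap by which the amino member would lie below the other, both barriers taken in electronic energy at B3LYP-D3/TZVP in the gas phase (above the reactant as the data set optimised it on its own), came out 0.3 kcal/mol too large, which counts as a hit.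

Next I look at each saddle point. The group stands on C4, beside C6. The bond I ask about is C6-N8. The calculation finds that C6-N8 at the transition state of the amino member, 2.20 Å, and that bond at the transition state of the hydroxy member, 2.20 Å, are about the same. On the position of the saddle point between the two sides, the transition state is central in both members.

Where does each closure come out in energy? The calculation finds that the reaction energy in electronic energy at B3LYP-D3/TZVP in the gas phase (between the molecules of the two sides, each as the data set optimised it on its own) for the hydroxy member, 18.4 kcal/mol, is higher than that for the amino member, 17.2 kcal/mol.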